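`C[C:5](C)=[C:1]=O.c1csc([C:8]#[CH:9])c1>>C[C:5]1(C)[C:1](=O)[C:8](c2cccs2)=[CH:9]1`

`C[C:5](C)=[C:1]=O.FC(F)[C:8]#[CH:9]>>C[C:5]1(C)[C:1](=O)[C:8](C(F)F)=[CH:9]1`

Each of the two reactions drawn here, read from left to right, is a [2+2] cycloaddition of a ketene with an alkyne to a cyclobutenone.

The single change between the two structures is the group on C8 of the alkyne: the 2-thienyl member carries a thiophene ring there, and the difluoromethyl member carries a carbon with two fluorines and one hydrogen. The thiophene ring is attached through the carbon next to its sulfur. The ketene is the same in both members, dimethylketene. C1 is its middle carbon, double-bonded to oxygen on one side and to C5 on the other, and C5 carries the two methyl groups. Each alkyne is terminal, with C8 triple-bonded to C9 and one hydrogen on C9.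

In both members, two bonds form: C5-C9 and C1-C8. C5-C1 drops to a single bond, and C8-C9 drops to a double bond. The changed group sits directly on a reacting atom: C8 is one end of the new C1-C8 bond.

Each product is a four-membered ring ketone with one ring double bond. In it, C1 is the ketone carbon, C5 holds both methyl groups, C9 keeps its hydrogen, and C8 keeps the thiophene ring or the difluoromethyl group.

No lower barrier is named where the two lie within 1.0 kcal/mol; the numbers compared are electronic energies in the gas phase; either member's barrier starts from the separated molecules; no structure is optimised anew for either level: the geometries are those of B3LYP-D3(BJ)/def2-SVP.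

For the 2-thienyl member the barrier at B3LYP-D3(BJ)/def2-SVP is 22.9 kcal/mol, for the difluoromethyl member it is 21.1 kcal/mol: the difluoromethyl member has the lower one, by 1.8 kcal/mol.

At B3LYP-D3(BJ)/def2-TZVP, the 2-thienyl member has a barrier of 25.8 kcal/mol and the difluoromethyl member one of 24.5 kcal/mol: the two lie 1.3 kcal/mol apart, and the difluoromethyl member has the lower barrier.

With the change of level the 2-thienyl member's barrier moves by +2.9 kcal/mol and the difluoromethyl member's by +3.4 kcal/mol; the gap, the difluoromethyl member's barrier less the 2-thienyl member's, goes from -1.8 kcal/mol to -1.3 kcal/mol: a move of 0.5 kcal/mol.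

Among 60 counted pairs that 53 reactions of the class form, barriers move by 2.9 kcal/mol in the median, gaps by 0.8 kcal/mol, each taken without its sign; in eight of ten pairs the gap moves by 1.3 kcal/mol at most; counted over the 50 pairs whose gap is called at B3LYP-D3(BJ)/def2-SVP: the same order at B3LYP-D3(BJ)/def2-TZVP in 46, the other order in none, too close to call in 4; this pair is one of those counted.

If a further pair of this class is in question, take the gap at B3LYP-D3(BJ)/def2-SVP as the estimate of the gap at B3LYP-D3(BJ)/def2-TZVP, usually to within 1.3 kcal/mol; a single barrier is another matter: its median move, 2.9 kcal/mol, is at least twice the gap's, 0.8 kcal/mol; these numbers leave aside how near either level comes to the truth.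

With 0.5 kcal/mol, the move of this pair's gap lies within the 1.3 kcal/mol that eight of ten keep; the order of the two holds, with the difluoromethyl member the lower at B3LYP-D3(BJ)/def2-SVP as at B3LYP-D3(BJ)/def2-TZVP.

How often such an estimate holds was counted on some computed cases of the class; for further cases it may hold less often.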